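What strikes a forecaster on seeing `FC(F)[CH2:3][OH:1].Fc1cccc([N:4]=[CH2:8])c1>>FC(F)[CH:3]=[O:1].Fc1cccc([NH:4][CH3:8])c1`? The forecaster pictured both hydrogens in flight at once.

As drawn, from left to right, this step is an uncatalysed transfer of two hydrogens from an alcohol to an imine. Partner A is `[OH:1][CH2:3]C(F)F`, which bears H1, O1, C3 and H3, and partner B is `[CH2:8]=[N:4]c1cccc(F)c1`, which bears N4 and C8.

I write down what the drawing demands. C3 carries the difluoromethyl group, O1 and H3. O1 carries H1. N4 carries the aryl ring with its meta fluorine, and N4 is doubly bonded to C8. H3-C3 breaks. O1-H1 breaks. H3-C8 forms. H1-N4 forms. C3-O1 gains double-bond character. C8-N4 drops to a single bond. That much I can read off the structures and commit to.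

Now the forecast. The forecaster reasoned that the difluoromethyl group would make H3 a poorer hydride. It expected that group to raise the barrier. The forecaster thought the lack of any acid, base or metal to shuttle the proton would add to the barrier. The forecaster guessed a figure for that barrier. The forecaster reasoned that an electron-poor donor in a slightly uphill step would push the saddle point past the midpoint. It concluded that the transition state would be late. It expected H3 closer to C8 than to C3. It expected the proton clearly on its way off O1. The forecaster guessed a length for H3-C8 and one for O1-H1.

I stop there and go to the calculation. I take one thing at a time. The saddle point has a single imaginary frequency of 949i cm-1. What moves in that mode? Of the stretching of the four forming and breaking bonds in the imaginary mode, O1-H1 makes up 36%. Of the stretching of the four forming and breaking bonds in the imaginary mode, H3-C8 makes up 30%. Of the stretching of the four forming and breaking bonds in the imaginary mode, H3-C3 makes up 21%. Of the stretching of the four forming and breaking bonds in the imaginary mode, H1-N4 makes up 14%. Along the path the bonds change in one stage.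

I settle the carbon end now. The path opens with H3-C3 at 1.11 Å at the reactant end of the path. At the saddle point I find H3-C3 at 1.26 Å at the transition state and H3-C8 at 1.53 Å. The guess that H3 would be closer to C8 than to C3 does not hold. The forecast of 1.35 Å for H3-C8 came out 0.18 Å too short.

Now the oxygen and nitrogen end. The path opens there with O1-H1 at 0.99 Å at the reactant end of the path. The optimised saddle point has H1-N4 at 1.12 Å at the transition state and O1-H1 at 1.41 Å. The forecast of 1.25 Å for O1-H1 came out 0.16 Å too short.

Lengths alone leave me one question: how far has each bond come? Charges are IAO charges and bond orders are Wiberg bond orders in the IAO basis, at B3LYP-D3(BJ)/def2-SVP. H3-C8 stands at 34% of its change in bond order at the transition state, and H3-C3 stands at 37% of its change in bond order. O1-H1 stands at 68% of its change in bond order, and H1-N4 stands at 67% of its change in bond order. On average the four forming and breaking bonds stand at 51% of their change in bond order. The blind forecast that the transition state would be late does not hold: the saddle point is central.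

Next I turn to energy, and I fix the terms of the count. Here the level is ωB97M-V/def2-TZVP//B3LYP-D3(BJ)/def2-SVP in the gas phase, energies are told in electronic energy and a barrier is measured from the separated molecules, save where something else is named. What does it cost to bend each molecule into shape? Partner A pays 67.2 kcal/mol of electronic energy to distort partner A into its transition-state shape at B3LYP-D3(BJ)/def2-SVP in the gas phase. Partner B pays 6.9 kcal/mol of electronic energy to distort partner B into its transition-state shape at B3LYP-D3(BJ)/def2-SVP in the gas phase. Between the two bent partners the calculation has an electronic interaction energy of -58.1 kcal/mol between the two distorted partners at the transition state at B3LYP-D3(BJ)/def2-SVP in the gas phase.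

I look at the frontier orbitals of the separate partners as well. Partner A has the HOMO of partner A at -7.9 eV at B3LYP-D3(BJ)/def2-SVP and the LUMO of partner A at 1.4 eV at B3LYP-D3(BJ)/def2-SVP. Partner B has the HOMO of partner B at -6.6 eV at B3LYP-D3(BJ)/def2-SVP and the LUMO of partner B at -1.4 eV at B3LYP-D3(BJ)/def2-SVP. The gap from the HOMO of partner A to the LUMO of partner B at B3LYP-D3(BJ)/def2-SVP, 6.5 eV, is smaller than the gap from the HOMO of partner B to the LUMO of partner A at B3LYP-D3(BJ)/def2-SVP, 8.0 eV.

One check on the surroundings comes next. The barrier, counted from the separated molecules, moves by 0.3 kcal/mol on the way from the gas phase into the SMD (solvation model based on density) continuum model of toluene, at B3LYP-D3(BJ)/def2-SVP, in electronic energy: the two values count as about the same. The barrier, counted from the separated molecules, moves by 0.4 kcal/mol on the way from the gas phase into the SMD (solvation model based on density) continuum model of acetonitrile, at B3LYP-D3(BJ)/def2-SVP, in electronic energy: the two values count as about the same.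

The main number remains, and I go through the methods one by one. On the geometries optimised at B3LYP-D3(BJ)/def2-SVP, the saddle point's and those of the minima on both sides, the barrier in electronic energy above the separated molecules in the gas phase comes to 15.9 kcal/mol at B3LYP-D3(BJ)/def2-SVP, 22.7 kcal/mol at B3LYP-D3(BJ)/def2-TZVP, 25.4 kcal/mol at M06-2X/6-31G(d), 25.9 kcal/mol at ωB97X-D/6-311+G(d,p) and 28.2 kcal/mol at ωB97M-V/def2-TZVP. The blind forecast of 36.0 kcal/mol for the barrier in electronic energy above the separated molecules at ωB97M-V/def2-TZVP//B3LYP-D3(BJ)/def2-SVP in the gas phase came out 7.8 kcal/mol too high.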